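In `COC[C:5]#[N+:9][N-:2]/[CH:3]=[N:6]/C>>COC[c:5]1[n:6](C)[cH:3][n:2][n:9]1` the one bond to be made is C5-N6, and the step breaks none.

The step drawn here, read from left to right, is a ring closure of an N-imidoyl nitrile imine to a 4H-1,2,4-triazole.

What does the reactant carry at its reacting atoms? It is an open chain. C5 bears the methoxymethyl group and a triple bond to N9, which has the formal positive charge. N2, with the formal negative charge, links N9 to C3. C3 bears one hydrogen and a double bond to N6, and N6 bears a methyl group.

How do the other drawn bonds change? C5-N9 is a triple bond in the reactant and a double bond in the product. C3-N6 drops to a single bond, and N2-C3 rises to a double bond.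

What is new in the product? C5-N6 closes a neutral five-membered ring, with N6 now bonded to both C3 and C5.

The geometries come from B3LYP-D3(BJ)/def2-SVP; the barriers, electronic energies in the gas phase, count from the reactant at its lowest located minimum. This step's barrier is 6.8 kcal/mol at B3LYP-D3(BJ)/def2-SVP and 4.3 kcal/mol at ωB97M-V/def2-TZVP: it moves by -2.5 kcal/mol. In its class the 65 steps computed alike have a median move of -1.1 kcal/mol; the middle eight tenths reach from -1.8 kcal/mol to -0.8 kcal/mol: this step lies under the lower end of that span. On a next step computed alike the B3LYP-D3(BJ)/def2-SVP barrier and the class's median together estimate the barrier that ωB97M-V/def2-TZVP would give, allowance 0.7 kcal/mol: it held in eight of ten or more of these steps. With nothing added this step's barrier at B3LYP-D3(BJ)/def2-SVP lies 2.5 kcal/mol from the one at ωB97M-V/def2-TZVP; the class's median brings it to 5.7 kcal/mol, which is 1.4 kcal/mol off: outside the allowance. The 65 steps counted include this step.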